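`[OH+]=C([CH:1]=[CH2:7])[C:5](C(F)F)=[CH2:8]`

The bond that has to be made is C7-C8, joining the two methylene ends of the cation. C1-C7 and C5-C8 are drawn as double bonds in the reactant, and each drops to a single bond in the product. No bond breaks outright in this step. The reactant is `[OH+]=C([CH:1]=[CH2:7])[C:5](C(F)F)=[CH2:8]`. Its central carbon carries the positively charged oxygen, which bears a proton, and two arms. C1 and C7 make up one arm, a plain vinyl group. C5 and C8 make up the other, and C5 also carries the difluoromethyl group. C7 and C8 are the outer atoms of the two arms, so joining them closes a ring. The product is `OC1=[C:5](C(F)F)[CH2:8][CH2:7][CH+:1]1`, and it contains a five-membered ring. The central carbon now bears a hydroxyl group and is drawn with a double bond to C5, while the formal positive charge stands on C1. The difluoromethyl group stays on C5, which is bonded to C8 in the ring.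

For the progress of the bonds, by bond order is meant the Wiberg bond order in the IAO basis. Three questions are open. Where on the path does the transition state lie? How high does it stand? At what point does C7-C8 reach the middle of its change? For the energies, barriers are counted from the minimum at the reactant end of the path; unless something else is named they are given in electronic energy, in the gas phase, at B3LYP-D3(BJ)/def2-SVP.

Along the path, the quantity to watch is the gap between C7 and C8, two atoms with no bond between them in the reactant. At 1% of the stretch of the path in which the bonds change the electronic energy at B3LYP-D3(BJ)/def2-SVP in the gas phase is 7.6 kcal/mol above the minimum at the reactant end of the path, with C7-C8 at 2.64 Å (bond order 0.08). The eye then moves to the top of the profile, the saddle point of this ring closure. The transition state comes at 53% of the stretch of the path in which the bonds change, and judged by how far the bond changes have come, the transition state is central. The climb to that saddle point comes out as a barrier in electronic energy above the minimum at the reactant end of the path at B3LYP-D3(BJ)/def2-SVP in the gas phase that comes to 20.6 kcal/mol. For the same saddle point the calculation also reports a barrier in electronic energy above the minimum at the reactant end of the path at ωB97M-V/def2-TZVP//B3LYP-D3(BJ)/def2-SVP in the gas phase that comes to 20.4 kcal/mol. The new bond between C7 and C8 is the one to follow next. C7-C8 reaches half of its change at 57% of the stretch of the path in which the bonds change. On the descent toward the ring cation, the same gap is again the thing to read. There the calculation places a further point: at 76% of the stretch of the path in which the bonds change the electronic energy at B3LYP-D3(BJ)/def2-SVP in the gas phase is 13.9 kcal/mol above the minimum at the reactant end of the path, with C7-C8 at 1.80 Å (bond order 0.77). Seen as a whole, along the path the bonds change in one stage.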